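Take the reaction as drawn, `C[CH:6]=[N+:7]=[CH-:4].C[CH:9]=O>>C[C:9](=O)[CH:6](C)[N:7]=[CH2:4]`, and read what sits at the reacting atoms: C6 bears a methyl group and a hydrogen, while C9 bears a methyl group, a carbonyl oxygen and H9. What changes in this step is this: a carbon-carbon bond forms, a carbon-hydrogen bond forms, a carbon-hydrogen bond breaks and a carbon-nitrogen double bond becomes a single bond; the class of this step holds steps that start from two molecules, taken from a public data set and computed anew, that share one pattern of such changes with it. Of a structure only the changing bonds, and which of them have an atom in common, decide on membership; 9 non-hydrogen atoms is the largest member's size.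

What are the two molecules? One is acetaldehyde, with H9 on its carbonyl carbon, C9. The other is an open chain, C6, N7 and C4, joined by two double bonds, with a formal plus charge on N7 and a formal minus charge on C4, which carries one hydrogen. Which end of the chain meets the carbonyl carbon? The end with the methyl group, C6: the new bond is C6-C9, and C6-N7 drops to a single bond. And where does H9 go? It travels to the other end of the chain: C9-H9 breaks and C4-H9 forms. The formal charges on N7 and C4 are gone in the product, where C9 is now a ketone carbon bonded to C6 and C4 is a methylene end holding the former H9 beside its own hydrogen.

Both barriers are electronic energies in the gas phase, counted from the separated molecules, on geometries from B3LYP-D3(BJ)/def2-SVP. At M06-2X/def2-TZVP this step's barrier is 22.4 kcal/mol, at ωB97M-V/def2-TZVP 21.4 kcal/mol: a move by -1.0 kcal/mol. Eight of ten of the 54 steps of its class computed alike show a move between -2.1 kcal/mol and -0.5 kcal/mol, with a median of -1.4 kcal/mol: this step lies inside that span. The rule to carry over to a next step of this class computed alike: barrier at M06-2X/def2-TZVP plus the class's median gives the barrier at ωB97M-V/def2-TZVP, within 0.9 kcal/mol for eight of ten or more of the steps counted. If nothing is added, this step's barrier at M06-2X/def2-TZVP is 1.0 kcal/mol off the one at ωB97M-V/def2-TZVP; once the median is added the distance is 0.4 kcal/mol (the sum: 21.0 kcal/mol): within the allowance. This step belongs to the 54 steps counted.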